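`Cl[C:7]([CH:9]=[CH2:1])=[CH2:8].c1cc(C[CH:2]=[O:3])ccn1`

The question is how the barrier of one ring-forming reaction responds when a single group of the aldehyde partner is varied, and what else changes from member to member.

In all four members the diene `[CH2:1]=[CH:9][C:7](=[CH2:8])Cl` carries its chlorine on C7, the inner carbon bound to the end carbon C8. The aldehyde carbon C2 carries a methylene group, and the varied group stands on that methylene, one carbon away from C2. The aldehyde `O=CCc1ccncc1` has a 4-pyridyl ring there, with the ring nitrogen para to the methylene. In `O=CCc1cc(F)cc(F)c1` the methylene bears a 3,5-difluorophenyl ring, with two fluorines meta to it. These two members form a pair, each with a six-membered ring on the methylene. In `CN(C)C(=O)CC=O` the dimethylcarbamoyl group is attached through its carbonyl carbon, and in `O=CCF` a fluorine sits directly on the methylene.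

The reaction of the 4-pyridyl member is drawn as `Cl[C:7]([CH:9]=[CH2:1])=[CH2:8].c1cc(C[CH:2]=[O:3])ccn1>>Cl[C:7]1=[CH:9][CH2:1][O:3][C@@H:2](Cc2ccncc2)[CH2:8]1`. Two bonds form, C8-C2 and C1-O3, and the reacting atoms make a ring of six atoms. C2-O3 drops to a single bond, C8-C7 drops to a single bond, C9-C1 drops to a single bond, and C7-C9 rises to a double bond.

The forecaster reasoned that the aldehyde would serve as the electron-poor partner. It reasoned that a group draining electron density from C2 would lower the barrier. The forecaster judged that the comparison would reduce to how strongly each group would withdraw across one saturated carbon. The forecaster expected that the fluoro member would have the lowest barrier, with its pull passed on most directly. It judged that the dimethylcarbamoyl member would come second, because its carbonyl would remain a clear acceptor. The forecaster reasoned that the two ring-bearing members would withdraw only through the ring and then the methylene. It expected that two meta fluorines would pull harder than one para ring nitrogen, and that the 4-pyridyl member would have the highest barrier.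

Now the energies: energies are given in electronic energy at ωB97M-V/def2-TZVP//B3LYP-D3(BJ)/def2-SVP in the gas phase and a barrier is counted from the separated molecules, unless something else is named. The blind forecast that the barriers would rise in the order the fluoro member, the dimethylcarbamoyl member, the 3,5-difluorophenyl member and the 4-pyridyl member holds as far as the calculation tells them apart: in rising order of the barrier in electronic energy above the separated molecules at ωB97M-V/def2-TZVP//B3LYP-D3(BJ)/def2-SVP in the gas phase: the fluoro member, 21.2 kcal/mol, and the dimethylcarbamoyl member, 21.4 kcal/mol, about the same; the 4-pyridyl member, 22.8 kcal/mol, and the 3,5-difluorophenyl member, 23.8 kcal/mol, about the same. The spread across the series comes to a range of 2.6 kcal/mol between the lowest and the highest value of the barrier in electronic energy above the separated molecules at ωB97M-V/def2-TZVP//B3LYP-D3(BJ)/def2-SVP in the gas phase in the series. With the energies of the geometry level, the calculation has a range of 1.7 kcal/mol between the lowest and the highest value of the barrier in electronic energy above the separated molecules at B3LYP-D3(BJ)/def2-SVP in the gas phase in the series.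

Which other quantity changes from member to member? Take the reaction energy. In rising order of the reaction energy in electronic energy between the separate, relaxed molecules of the two sides at ωB97M-V/def2-TZVP//B3LYP-D3(BJ)/def2-SVP in the gas phase: the fluoro member, -30.8 kcal/mol, and the 3,5-difluorophenyl member, -30.5 kcal/mol, and the 4-pyridyl member, -30.2 kcal/mol, and the dimethylcarbamoyl member, -30.0 kcal/mol, about the same.

Next comes the structure of the saddle point. The charges are IAO charges and the bond orders are of Wiberg's kind, in the IAO basis, at B3LYP-D3(BJ)/def2-SVP. As for its position on the path, the transition state is central in all four members. What are the lengths of the two new bonds there? In rising order of the length of C8-C2 at the transition state: the 3,5-difluorophenyl member, 2.00 Å, and the fluoro member, 2.02 Å, and the dimethylcarbamoyl member, 2.03 Å, about the same; the 4-pyridyl member, 2.07 Å. In rising order of the length of C1-O3 at the transition state: the 4-pyridyl member, 2.02 Å, and the dimethylcarbamoyl member, 2.02 Å, about the same; the fluoro member, 2.08 Å, and the 3,5-difluorophenyl member, 2.09 Å, about the same. Of one member the calculation adds that C8-C2 is further along than C1-O3 at the transition state of the 3,5-difluorophenyl member.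

The last quantity is the charge on the two atoms of the carbonyl group. The two ring-bearing members show C2 with a charge of 0.18 e at the transition state of the 4-pyridyl member and C2 with a charge of 0.18 e at the transition state of the 3,5-difluorophenyl member. The other two show C2 with a charge of 0.18 e at the transition state of the dimethylcarbamoyl member and C2 with a charge of 0.16 e at the transition state of the fluoro member. On the oxygen, the ring-bearing members have O3 with a charge of -0.44 e at the transition state of the 4-pyridyl member and O3 with a charge of -0.46 e at the transition state of the 3,5-difluorophenyl member. The remaining pair has O3 with a charge of -0.45 e at the transition state of the dimethylcarbamoyl member and O3 with a charge of -0.45 e at the transition state of the fluoro member.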